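The forecaster saw the structures, the bonds that change, the level, the medium and the question, and it saw no number of the calculation. The reaction as drawn is `COC(=O)C[N+:1](=[CH2:6])[O-:8].CO/[CH:3]=[CH:7]/C>>COC(=O)C[N:1]1[CH2:6][C@@H:3](OC)[C@H:7](C)[O:8]1`.

As drawn, from left to right, this step is a 1,3-dipolar cycloaddition of a nitrone to an alkene.

Here partner A is `[CH2:6]=[N+:1]([O-:8])CC(=O)OC`, which bears N1, C6 and O8, and partner B is `C/[CH:7]=[CH:3]/OC`, which bears C3 and C7. Partner A carries a positive formal charge on N1 and a negative formal charge on O8, and a double bond joins N1 to C6. N1 also bears a methylene group that is linked to the ester group. Partner B has a double bond between C3 and C7. C3 bears the methoxy group and C7 bears the methyl group, and the two groups stand trans across the double bond as drawn. Two bonds form, C6-C3 and O8-C7. C6-N1 drops to a single bond, and C3-C7 drops to a single bond. The product holds a ring of five atoms: N1, C6, C3, C7 and O8.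

From these structures the forecaster reasoned, mistakenly, that the methoxy group would make C3 the more nucleophilic end of the alkene; in this enol ether that end is the far carbon, C7. On that mistaken premise it reasoned that C3 would attack the nitrone carbon C6. The forecaster thought that the ester group would lower the nitrone orbitals a little and would help electrons pass into C6. A reaction polar in this direction should show unequal progress in its two new bonds. The forecaster expected C6-C3 to be well advanced at the transition state, and it expected O8-C7 to trail. It reasoned that bond formation at oxygen would be the later event. The methyl group on C7 should push the O8-C7 distance slightly longer. The forecaster concluded that both forming bonds would be long and that the transition state would be early. The forecaster thought that the polarity of the alkene would reduce the barrier somewhat. A length for each forming bond and a figure for the barrier in enthalpy would come from this reasoning alone.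

The computed saddle point supplies the geometry. The carbon-carbon contact is the natural place to begin, and the optimised structure has C6-C3 measuring 2.10 Å at the transition state. The forecast of 2.18 Å for C6-C3 turned out 0.08 Å too long, which counts as a hit. The finished ring has C6-C3 measuring 1.54 Å at the product end of the path.

The contact at oxygen comes next, where the saddle point shows O8-C7 measuring 2.09 Å at the transition state. The forecast of 2.42 Å for O8-C7 turned out 0.33 Å too long. In the finished ring the calculation has O8-C7 measuring 1.41 Å at the product end of the path.

Distances give one view of the saddle point, and electron counts give another. By bond order is meant the Wiberg bond order in the IAO basis, by charge the IAO charge, at B3LYP-D3(BJ)/def2-SVP. The two new contacts show a C6-C3 bond order of 0.45 at the transition state and an O8-C7 bond order of 0.37. The same structure has a C6-N1 bond order of 1.31, a C3-C7 bond order of 1.40 and an N1-O8 bond order of 1.19. Measured against the whole path, C6-C3 has made 46% of its change in bond order, and O8-C7 has made 38% of its change in bond order. On average the two forming bonds stand at 42% of their change in bond order. The blind forecast that the transition state would be early does not hold: this is a central transition state. Along the path the bonds change in one stage.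

Between the partners, partner B has given up 0.08 e of charge at the transition state, and partner A has taken up 0.08 e of charge at the transition state. Among the frontier orbitals of the separate molecules, the gap from the HOMO of partner A to the LUMO of partner B at B3LYP-D3(BJ)/def2-SVP, 7.4 eV, is larger than the gap from the HOMO of partner B to the LUMO of partner A at B3LYP-D3(BJ)/def2-SVP, 5.1 eV.

What remains is the energy of the step. The setting, unless another is named: enthalpy, ωB97M-V/def2-TZVP//B3LYP-D3(BJ)/def2-SVP, the gas phase, with a barrier measured from the separated molecules. The transition state computed for this step is the endo one; the exo one lies lower in energy. Endo and exo go by the alkene's methyl group here, and not by its ether group. From one side of the reaction to the other the calculation gives a -32.6 kcal/mol reaction energy in enthalpy between the separate, relaxed molecules of the two sides at ωB97M-V/def2-TZVP//B3LYP-D3(BJ)/def2-SVP in the gas phase. The surrounding medium enters next: the barrier, counted from the separated molecules, rises by 2.4 kcal/mol on the way from the gas phase into the SMD (solvation model based on density) continuum model of toluene, at B3LYP-D3(BJ)/def2-SVP, in electronic energy. A second medium gives a further figure: the barrier, counted from the separated molecules, rises by 4.0 kcal/mol on the way from the gas phase into the SMD (solvation model based on density) continuum model of acetonitrile, at B3LYP-D3(BJ)/def2-SVP, in electronic energy. For the height of the climb itself, keeping the structures of the saddle point and of the minima on both sides as B3LYP-D3(BJ)/def2-SVP gave them, the barrier in enthalpy above the separated molecules in the gas phase is 13.0 kcal/mol at B3LYP-D3(BJ)/def2-SVP, 12.0 kcal/mol at B3LYP-D3(BJ)/6-31G(d), 16.9 kcal/mol at PBE0-D3(BJ)/def2-TZVP, 15.8 kcal/mol at ωB97X-D/def2-SVP and 19.0 kcal/mol at ωB97M-V/def2-TZVP. The blind forecast of 13.5 kcal/mol for the barrier in enthalpy above the separated molecules at ωB97M-V/def2-TZVP//B3LYP-D3(BJ)/def2-SVP in the gas phase turned out 5.5 kcal/mol too low.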